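Which bonds change, and between which atoms, in `CO[C@H:3]1[C:6](=O)[CH:5]=[C:8]1c1cccc(F)c1>>CO/[CH:3]=[C:8](\c1cccc(F)c1)[CH:5]=[C:6]=O`, and what does the step make of each reacting atom?

The step drawn here, read from left to right, is an electrocyclic ring opening of a cyclobutenone to a vinylketene.

On C3 of `CO[C@H:3]1[C:6](=O)[CH:5]=[C:8]1c1cccc(F)c1` sit a methoxy group and one hydrogen, and C3 is drawn as a stereocentre. Its neighbour C6 is the carbonyl carbon, C5 bears one hydrogen, and C8 bears a meta-fluorophenyl group. These four carbons make up a four-membered ring, with C5 and C8 joined by the double bond and C3 joined to C6 and C8 by single bonds. C6-C3 breaks, which opens the ring between the methoxy-bearing carbon and the carbonyl carbon. C6-C5 rises to a double bond. C6 then holds two double bonds, one to oxygen and one to C5, as the ketene carbon. C8-C3 rises to a double bond, and C5-C8 drops to a single bond. The product `CO/[CH:3]=[C:8](\c1cccc(F)c1)[CH:5]=[C:6]=O` is an open chain in which C3, with its methoxy group, is the enol ether carbon, and C8 carries the aryl group between C3 and C5.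

A solvent model enters by single points alone, on the geometries optimised in the gas phase; every barrier here is an electronic energy at B3LYP-D3(BJ)/def2-SVP; barriers are heights above the reactant at its lowest located minimum. This step's barrier is 21.8 kcal/mol in the gas phase and 22.3 kcal/mol in a conductor-like polarizable continuum model of toluene: the change of medium shifts the barrier by +0.5 kcal/mol. Taking the 919 counted steps of the class together, the barrier shifts by a median of +0.8 kcal/mol, in eight of ten steps by +0.3 kcal/mol to +1.1 kcal/mol; this step, itself counted, lies within that span. For a further step that belongs to this class, the barrier in the gas phase plus 0.8 kcal/mol serves as the estimate of the one in the conductor-like model of toluene; the margin on that is 0.5 kcal/mol (so far does the span reach from its median); the margin tells how well the one medium's barrier can stand in for the other's, nothing on the continuum model's accuracy; the margin of this class is larger than half of its median shift (0.5 kcal/mol against 0.8 kcal/mol): in eight of ten counted steps the barrier shifts the same way, by +0.3 kcal/mol at one end and +1.1 kcal/mol at the other. Carried out on this step, the rule gives 21.8 kcal/mol plus 0.8 kcal/mol, that is 22.6 kcal/mol; the barrier computed in the conductor-like model of toluene is 22.3 kcal/mol, so that 0.3 kcal/mol lies between the two, inside the margin; the barrier in the gas phase, left as it is, lies 0.5 kcal/mol from the value computed in the conductor-like model of toluene.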